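I read the bonds to make and break off `C[B:6](C)[O:3][CH:9]=[CH2:7].C[C@H](Br)[CH:5]=[O:1]>>C[C@H](Br)[C@H:5]([CH2:7][CH:9]=[O:3])[O:1][B:6](C)C`: C7-C5 forms, B6-O1 forms, O3-B6 breaks. Boron leaves O3 and lands on O1. C9-O3 rises to a double bond. C7-C9 drops to a single bond. O1-C5 drops to a single bond. I count the ring: C5, C7, C9, O3, B6, O1. The reacting atoms form a ring of six, a chair at the saddle point. The step drawn here, read from left to right, is an aldol addition of a boron enolate to an aldehyde over a ring of six in which boron passes from the enolate's oxygen to the aldehyde's.

Now for what is open. How high is the saddle point? In which kind of energy do I quote it? From which zero do I count it?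

I fix my footing before any number: here the level is ωB97M-V/def2-TZVP//B3LYP-D3(BJ)/def2-SVP in the gas phase, energies are told in electronic energy and a barrier is measured from the separated molecules, save where something else is named. The saddle point has a barrier of 3.7 kcal/mol in electronic energy above the separated molecules at ωB97M-V/def2-TZVP//B3LYP-D3(BJ)/def2-SVP in the gas phase.

I walk through the kinds of energy one at a time. Zero-point energy is the vibrational energy a molecule keeps even in its lowest vibrational state. I take that term in and get a barrier of 6.0 kcal/mol in electronic energy with zero-point energy above the separated molecules at ωB97M-V/def2-TZVP//B3LYP-D3(BJ)/def2-SVP in the gas phase. Enthalpy comes next, and I get a barrier of 4.8 kcal/mol in enthalpy above the separated molecules at ωB97M-V/def2-TZVP//B3LYP-D3(BJ)/def2-SVP in the gas phase. The free-energy count gives a barrier of 20.9 kcal/mol in free energy (harmonic, 1 atm) above the separated molecules at ωB97M-V/def2-TZVP//B3LYP-D3(BJ)/def2-SVP in the gas phase. The low modes after Grimme give a barrier of 20.9 kcal/mol in free energy (low modes after Grimme, 1 atm) above the separated molecules at ωB97M-V/def2-TZVP//B3LYP-D3(BJ)/def2-SVP in the gas phase. The other standard state gives a barrier of 19.0 kcal/mol in free energy (harmonic, 1 M) above the separated molecules at ωB97M-V/def2-TZVP//B3LYP-D3(BJ)/def2-SVP in the gas phase. With the Grimme low modes again, I have a barrier of 19.0 kcal/mol in free energy (low modes after Grimme, 1 M) above the separated molecules at ωB97M-V/def2-TZVP//B3LYP-D3(BJ)/def2-SVP in the gas phase.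

I commit to the next question: where does the count begin? So far it began at the separated molecules. The two partners also form a complex, and that minimum is the reactant end of the path. From that complex I get a barrier of 8.4 kcal/mol in electronic energy above the complex of the two partners at ωB97M-V/def2-TZVP//B3LYP-D3(BJ)/def2-SVP in the gas phase. The free-energy count from there comes to a barrier of 14.0 kcal/mol in free energy (harmonic, 1 atm) above the complex of the two partners at ωB97M-V/def2-TZVP//B3LYP-D3(BJ)/def2-SVP in the gas phase.

How far apart do the two zeros lie? Counted from the complex of the two partners the barrier in electronic energy at B3LYP-D3(BJ)/def2-SVP in the gas phase is 6.7 kcal/mol higher than counted from the separated molecules. Keep basis-set superposition in mind: with a double-zeta basis, partners that sit close use each other's basis functions, so the complex and the saddle point both come out a few kcal/mol too low relative to the separated molecules.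

Where does the step lead? The step has a reaction energy of -24.2 kcal/mol in electronic energy between the minima at the two ends of the path at ωB97M-V/def2-TZVP//B3LYP-D3(BJ)/def2-SVP in the gas phase. The path shows a reaction energy of -23.1 kcal/mol in electronic energy between the minima at the two ends of the path at B3LYP-D3(BJ)/def2-SVP in the gas phase.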